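`[Pd+:3](<-[P:6](C(C)(C)C)(C)C(C)(C)C)([c:4]1n2cc(-n3c(cccc3)=O)cc(c2nc1C)NCc1c(cccc1C)C)<-[OH:1][B-:5](O)(O)[c:2]1cccs1`

Palladium Pd3 holds the heteroaryl carbon C4, the phosphorus P6 and the hydroxy oxygen O1, and O1 also sits on boron B5, which carries further hydroxy groups and the thienyl carbon C2: `[Pd+:3](<-[P:6](C(C)(C)C)(C)C(C)(C)C)([c:4]1n2cc(-n3c(cccc3)=O)cc(c2nc1C)NCc1c(cccc1C)C)<-[OH:1][B-:5](O)(O)[c:2]1cccs1>>[Pd:3]([c:4]1n2cc(-n3c(=O)cccc3)cc(NCc3c(cccc3C)C)c2nc1C)([c:2]1cccs1)(<-[P:6](C(C)(C)C)(C)C(C)(C)C)<-[OH:1][B:5](O)O`

Pd3 carries di-tert-butylmethylphosphine through P6. The drawing leaves it out, but C2 bridges B5 and Pd3 from the start. The step is an aryl transfer from boron to palladium (a transmetalation). C2 leaves B5 for Pd3. Both geometries and energies stem from OrbMol v2, a neural network potential. The carbon C4 belongs to a fused system of a five-membered and a six-membered ring, and that system carries a methyl group, a pyridone ring and a benzylic amine.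

The forecaster, working from the drawing alone, took the start as a cationic metal centre already set up for transfer, with the site opposite the phosphine loosely occupied by the thienyl carbon, and reasoned that no ligand had to leave and no large reorganisation was needed. Tetrahedral anionic boron, in that view, made its bond to carbon electron-rich and polarised toward the electrophilic metal, and the electron-rich thiophene ring could carry developing positive character at the bridging carbon. The main cost was placed in the strongly donating phosphine opposite the incoming carbon and in the crowding from the tert-butyl groups, and the barrier was judged small. The saddle point was pictured as early to middling, with the carbon well on its way to palladium and the bond to boron only modestly stretched. The step was judged clearly downhill, as the charge separation between cationic palladium and anionic borate collapsed, a strong metal-carbon bond formed and boron relaxed to a planar neutral acid still held through O1. A weaker hold on O1 and the mutually crowded carbons were thought to trim that gain somewhat.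

This is one step of the cycle, from a complex treated as formed. The path runs from the first minimum through the transition state to the second minimum, where B5 is neutral and O1 remains on Pd3. Around Pd3, C2 faces P6 and O1 faces C4 in the transition state. In the first minimum Pd3-C2 is 2.31 Å, at the transition state 2.10 Å, in the second minimum 2.03 Å. For the forming bond at the transition state the guess stood at 2.22 Å, 0.12 Å too long. C2-B5 runs from 1.67 Å in the first minimum to 2.01 Å at the saddle. The guess for the breaking bond at the saddle point, 1.85 Å, was 0.16 Å too short. In the first minimum Pd3-O1 is 2.13 Å, at the transition state 2.16 Å. At the saddle point B5-O1 comes to 1.48 Å; it is 1.54 Å in the first minimum and 1.40 Å in the second minimum. Pd3-P6 passes from 2.29 Å through 2.35 Å at the saddle point to 2.40 Å. The angle C4-Pd3-O1 passes from 169° through 167° in the transition structure to 174°.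

The potential was trained to match ωB97M-V/def2-TZVPD. The energies belong to the same path as these geometries. The scale is gas-phase electronic energy, from the first minimum. The path passes over a saddle point 7.2 kcal/mol above the start. The path started from one starting conformer. For the barrier the guess stood at 8.0 kcal/mol, 0.8 kcal/mol too high. The step ends 9.5 kcal/mol below its start. The second minimum faces a return barrier of 16.7 kcal/mol. The guess for end minus start, -20.0 kcal/mol, lay 10.5 kcal/mol too low.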